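Which bonds have to be made, and which broken, in `O=[C:8]=[C:9](F)F.CCOC(=O)[C:2]#[C:6]C(F)(F)F>>CCOC(=O)[C:2]1=[C:6](C(F)(F)F)[C:8](=O)[C:9]1(F)F`? Two bonds form, C9-C2 and C8-C6. Does anything break outright? Nothing does: C9-C8 drops to a single bond, while C6-C2, drawn triple on the left, stands double on the right. Now read off the groups. C9 carries two fluorines and C8 carries the oxygen, while C2 holds the ester group and C6 holds the trifluoromethyl group. The product has a four-membered ring.

The step drawn here, read from left to right, is a [2+2] cycloaddition of a ketene with an alkyne to a cyclobutenone.

The saddle point of this step and the minima on both sides were optimised at B3LYP-D3(BJ)/def2-SVP in the gas phase, and every other level you meet here is a single point on those geometries. What is open, then? How high is the barrier at that level, what does going to each other level do to the number, and what is the reaction energy? Energies are given in electronic energy at B3LYP-D3(BJ)/def2-SVP in the gas phase and a barrier is counted from the separated molecules, unless something else is named.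

Take the other levels one at a time, and start with the shifts. To begin with, from B3LYP-D3(BJ)/def2-SVP to B3LYP/6-31G(d)//B3LYP-D3(BJ)/def2-SVP the barrier, counted from the separated molecules, rises by 4.1 kcal/mol; both barriers are in electronic energy in the gas phase. Turn now to the pair of levels that share one functional and differ in basis set. For the member of that pair with the basis set you already know, from B3LYP-D3(BJ)/def2-SVP to PBE0-D3(BJ)/def2-SVP//B3LYP-D3(BJ)/def2-SVP the barrier, counted from the separated molecules, moves by 0.8 kcal/mol: the two values count as about the same; both barriers are in electronic energy in the gas phase. For its partner, from B3LYP-D3(BJ)/def2-SVP to PBE0-D3(BJ)/def2-TZVP//B3LYP-D3(BJ)/def2-SVP the barrier, counted from the separated molecules, rises by 1.4 kcal/mol; both barriers are in electronic energy in the gas phase. Two levels remain on your list. With the first of them, from B3LYP-D3(BJ)/def2-SVP to M06-2X/def2-TZVP//B3LYP-D3(BJ)/def2-SVP the barrier, counted from the separated molecules, rises by 6.4 kcal/mol; both barriers are in electronic energy in the gas phase. With the second, from B3LYP-D3(BJ)/def2-SVP to ωB97M-V/def2-TZVP//B3LYP-D3(BJ)/def2-SVP the barrier, counted from the separated molecules, rises by 5.9 kcal/mol; both barriers are in electronic energy in the gas phase.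

And the barriers themselves? Your starting point is a 5.7 kcal/mol barrier at B3LYP-D3(BJ)/def2-SVP in the gas phase, in electronic energy, above the separated molecules. In the same order of levels, the calculation next has a 9.8 kcal/mol barrier at B3LYP/6-31G(d)//B3LYP-D3(BJ)/def2-SVP in the gas phase, in electronic energy, above the separated molecules. The pair comes next, with a 4.9 kcal/mol barrier at PBE0-D3(BJ)/def2-SVP//B3LYP-D3(BJ)/def2-SVP in the gas phase, in electronic energy, above the separated molecules. Its partner shows a 7.1 kcal/mol barrier at PBE0-D3(BJ)/def2-TZVP//B3LYP-D3(BJ)/def2-SVP in the gas phase, in electronic energy, above the separated molecules. Then you write down a 12.1 kcal/mol barrier at M06-2X/def2-TZVP//B3LYP-D3(BJ)/def2-SVP in the gas phase, in electronic energy, above the separated molecules. Your list closes with an 11.6 kcal/mol barrier at ωB97M-V/def2-TZVP//B3LYP-D3(BJ)/def2-SVP in the gas phase, in electronic energy, above the separated molecules.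

Now leave the saddle point and compare the two ends of the step. What separates the product from the two reactants? At the level of the geometries, the calculation has a reaction energy of -74.2 kcal/mol at B3LYP-D3(BJ)/def2-SVP in the gas phase, in electronic energy, between the separate, relaxed molecules of the two sides. Keep the same order of levels and you write a reaction energy of -69.9 kcal/mol at B3LYP/6-31G(d)//B3LYP-D3(BJ)/def2-SVP in the gas phase, in electronic energy, between the separate, relaxed molecules of the two sides. For the pair you note a reaction energy of -83.3 kcal/mol at PBE0-D3(BJ)/def2-SVP//B3LYP-D3(BJ)/def2-SVP in the gas phase, in electronic energy, between the separate, relaxed molecules of the two sides and a reaction energy of -77.1 kcal/mol at PBE0-D3(BJ)/def2-TZVP//B3LYP-D3(BJ)/def2-SVP in the gas phase, in electronic energy, between the separate, relaxed molecules of the two sides. The remaining two entries are a reaction energy of -69.9 kcal/mol at M06-2X/def2-TZVP//B3LYP-D3(BJ)/def2-SVP in the gas phase, in electronic energy, between the separate, relaxed molecules of the two sides and a reaction energy of -73.9 kcal/mol at ωB97M-V/def2-TZVP//B3LYP-D3(BJ)/def2-SVP in the gas phase, in electronic energy, between the separate, relaxed molecules of the two sides.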